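On the ketene `C[CH:6]=[C:1]=O`, methylketene, the end carbon C6 carries a methyl group and one hydrogen atom. Its neighbour C1 carries no substituent: it stands between C6 and the ketene oxygen atom, with a double bond to each. On the aldehyde `FC(F)[CH:4]=[O:2]`, difluoroacetaldehyde, the formyl carbon C4 carries one hydrogen atom and a difluoromethyl group, and it is double-bonded to O2. The two fluorine atoms stand on the carbon next to C4, and that carbon also holds one hydrogen atom. The methyl carbon is the corresponding neighbour of C6.

Two bonds form between the molecules. The new bond C6-C4 joins the end carbon of the ketene to the formyl carbon, and the new bond C1-O2 joins the middle carbon of the ketene to the aldehyde oxygen. In the same step, C6-C1 drops to a single bond and C4-O2 drops to a single bond. Every atom of both molecules ends up in the product, and nothing is split off.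

The product `C[C@@H:6]1[C:1](=O)[O:2][C@@H:4]1C(F)F` is a four-membered cyclic ester. Its ring runs from C6 to C1, on to O2, on to C4 and back to C6. The ketene oxygen stays on C1 as the carbonyl oxygen of the ester, outside the ring, while O2 becomes the ring oxygen. The methyl group ends up on C6, the ring carbon next to the carbonyl carbon. The difluoromethyl group ends up on C4, the ring carbon bonded to the ring oxygen. C6 and C4 each keep their hydrogen atom, and the drawn product has a defined stereocentre at each of them.

A card of this reaction's class is counted over 36 reactions that we have computed ourselves, each with a path that joins its two ends; each is, as drawn, a [2+2] cycloaddition of a ketene with a carbonyl compound to a beta-lactone; all of them pair a monosubstituted ketene with an aliphatic aldehyde, and vary in the group on the ketene's end carbon and in the group that bears the formyl group. At ωB97M-V/def2-TZVP//B3LYP-D3(BJ)/def2-SVP in the gas phase, all energies are electronic; a barrier counts from the separated molecules. From 11.7 kcal/mol to 22.3 kcal/mol run the middle eight tenths of the card's barriers; the median of all is 17.1 kcal/mol. Tried on its own members, each left out in turn, the median of the others misses the calculated barrier by 3.3 kcal/mol on the mean; 44% of these estimates lie within two kcal/mol. Left out in its turn, this reaction is given 17.0 kcal/mol. The calculation gives a barrier of 20.6 kcal/mol. This barrier lies inside the span in which eight of ten of the card's barriers lie. At 3.6 kcal/mol too low, the estimate's miss is about as large as the card's mean error of 3.3 kcal/mol. At the saddle point, C6-C4 measures 2.17 Å to 2.48 Å in eight of ten of the card's reactions, 2.31 Å by the card's estimate and 2.15 Å in the calculation; C1-O2 measures 1.66 Å to 1.99 Å in eight of ten of the card's reactions, 1.87 Å by the card's estimate and 1.99 Å in the calculation. The saddle point is early, judged by how far the bond changes have come.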